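`Brc1ccc([C:3]([O:4][CH2:7][CH:5]=[CH2:8])=[CH2:9])cc1`

In the starting ether the group of note sits on C3: a phenyl ring with a bromine atom para to the point of attachment. C3 also bears O4 and is doubly bonded to C9, a terminal methylene, so C3 is the substituted carbon of an enol ether. On the other side of O4 stands the methylene C7, joined to C5, a methine carbon doubly bonded to C8, another terminal methylene. Read along the chain, the six atoms run C9, C3, O4, C7, C5, C8, with a carbon-carbon double bond at each end and O4-C7 at the centre. The reaction as drawn is `Brc1ccc([C:3]([O:4][CH2:7][CH:5]=[CH2:8])=[CH2:9])cc1>>Brc1ccc([C:3](=[O:4])[CH2:9][CH2:8][CH:5]=[CH2:7])cc1`.

The two chain ends, C9 and C8, are the atoms that become bonded to each other: C9-C8 forms, and O4-C7 breaks. The other four bonds of the chain change their order. C3-O4 rises to a double bond, so C3 ends as the carbonyl carbon of a ketone. C7-C5 rises to a double bond, so C7, once bound to oxygen, ends as the terminal carbon of an alkene. C9-C3 and C5-C8 each drop to a single bond. In the product, the carbons C3, C9, C8, C5 and C7 form an open chain, with the oxygen and the aryl ring on C3 and the double bond at the opposite end. No bond of the aryl ring appears among these changes. At the saddle point the six reacting atoms form a ring, and its shape is a boat.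

No structure was relaxed in a solvent: each number there rests on single points at the gas-phase geometries and is set against the gas phase; energies are electronic, at B3LYP-D3(BJ)/def2-SVP, the barrier counted from the minimum at the reactant end of the path; 0.5 kcal/mol or less counts as about the same. For the passage from the ether to the ketone, the calculation finds a barrier of 27.5 kcal/mol in the gas phase. For acetonitrile, the conductor-like model lowers the barrier by 1.3 kcal/mol; SMD lowers it by 1.3 kcal/mol. For toluene, the conductor-like model lowers the barrier by 0.7 kcal/mol; SMD lowers it by 0.8 kcal/mol. Acetonitrile leaves the barrier 0.6 kcal/mol below where toluene leaves it, both in the conductor-like model. By charge is meant the IAO charge. The labelled atoms are C3, O4, C7, C5, C8 and C9, the six atoms of the chain as drawn, and at them C9-C8 forms, O4-C7 breaks, C3-O4 and C7-C5 rise to double bonds, and C9-C3 and C5-C8 drop to single bonds. At the transition state the labelled atoms bear 0.12 e more charge, signs aside, than at the reactant end of the path. Take 100 steps computed alike whose labelled atoms bear over 0.10 e more charge, signs aside, at the transition state: acetonitrile in the conductor-like model lowers the barrier in 64 of them, leaves it about the same in 20 and raises it in 16; this step is among the 64 with the lower barrier; in SMD acetonitrile lowers this step's barrier.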